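`C[C@@:6]12C[C@@H](C(F)(F)C(F)(F)F)[C@@H:2]([N:8]=[N:5]1)[N:7]=[N:3]2>>C[C:6]1=[N:5][N:8]=[CH:2][C@H](C(F)(F)C(F)(F)F)C1.[N:7]#[N:3]`

`C[C@@H]1C[C@:6]2(C)[N:5]=[N:8][C@H:2]1[N:7]=[N:3]2>>C[C@@H]1C[C:6](C)=[N:5][N:8]=[CH:2]1.[N:7]#[N:3]`

Taken from left to right as drawn, each of the two reactions is a retro-Diels-Alder loss of dinitrogen from the bridged adduct of an azine and an alkene or allene.

In the pentafluoroethyl member and the methyl member alike, the left-hand side is a bicyclic molecule with the bridgehead carbons C2 and C6. C6 carries a methyl group and C2 a hydrogen atom. Three bridges of two atoms each join these bridgeheads: N5 and N8, joined by a double bond; N3 and N7, joined by a double bond; and a two-carbon bridge. In that carbon bridge, a methylene is attached to C6, and the carbon attached to C2 bears a hydrogen atom and the varied group. The right-hand side of each reaction holds two molecules. One is dinitrogen, made of N3 and N7. The other is a monocyclic molecule with a six-membered ring. Its ring atoms run C6, N5, N8, C2, then the carbon with the varied group, then the methylene. C6-N3 and N7-C2 break. C6-N5 and C2-N8 each rise to a double bond, N8-N5 drops to a single bond, and N3-N7 rises to a triple bond. The pentafluoroethyl member has a pentafluoroethyl group at the position where the methyl member has a methyl group. On both sides of each reaction, this group stands on the carbon next to C2, and the methylene lies between that carbon and C6.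

The level B3LYP-D3(BJ)/def2-SVP and the gas phase are common to the four reaction energies; the structures of reactants and products were optimised once, at B3LYP-D3(BJ)/def2-SVP, and their harmonic frequencies come from that level too; a reaction energy is, for both members, the difference between the separate, relaxed molecules of the two sides, left-hand side subtracted from right-hand side; lower means more negative or less positive, and a lower member is named only where the two differ by more than 1.0 kcal/mol; each free energy is that of ideal gases at 1 atm and 298.15 K; where one molecule becomes two, vibration is traded for the free motion of a further molecule, and the entropy so gained puts the reaction energy in free energy below the electronic one.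

In electronic energy the pentafluoroethyl member shows a reaction energy of -33.7 kcal/mol, the methyl member one of -32.2 kcal/mol, so that the pentafluoroethyl member lies 1.5 kcal/mol lower.

The pentafluoroethyl member's reaction energy in free energy amounts to -49.1 kcal/mol, the methyl member's to -47.5 kcal/mol: a difference of 1.6 kcal/mol, and the pentafluoroethyl member lies lower.

The difference, the methyl member's reaction energy less the pentafluoroethyl member's, is what a formal exchange would cost or give: the methyl member's reaction forwards together with the pentafluoroethyl member's backwards.

On going from electronic energy to free energy the reaction energy of the pentafluoroethyl member shifts by -15.4 kcal/mol, the one of the methyl member by -15.3 kcal/mol; with its sign, the difference is +1.5 kcal/mol before and +1.6 kcal/mol after the change, 0.1 kcal/mol apart.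

In this class, where 416 pairs of 385 reactions are counted, 0.2 kcal/mol is the median size of a difference's change, 15.3 kcal/mol that of a reaction energy's shift; in eight pairs out of ten the change is 0.4 kcal/mol or less; a lower member can be named in electronic energy in 191 pairs: in free energy the same member is lower in 174, the other in none, and the call is too close in 17; the pairs counted for the class include this pair.

Looking ahead to the next pair of this class, the difference in electronic energy is kept as the estimate in free energy, with 0.4 kcal/mol either way covering eight cases out of ten; the lower member stays the lower in 174 of 191 pairs that can be ranked; for a single reaction energy the median shift is 15.3 kcal/mol: at least twice a difference's 0.2 kcal/mol; agreement between the two settings is counted; the accuracy of the harmonic treatment is a separate matter.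

The rule, applied to this pair, misses by 0.1 kcal/mol, within the 0.4 kcal/mol allowed; and the pentafluoroethyl member keeps the lower reaction energy from electronic energy to free energy.

How often such an estimate holds was counted on some computed cases of the class; for further cases it may hold less often.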